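`C[SiH:2](C)[O:8]/[CH:9]=[CH:1]\[C:6](C1CCC1)=[O:3]`

On the left, a dimethylsilyl group that keeps one hydrogen on silicon sits on O8, and a cyclobutyl group sits on the carbonyl carbon C6: `C[SiH:2](C)[O:8]/[CH:9]=[CH:1]\[C:6](C1CCC1)=[O:3]>>C[SiH:2](C)[O:3]/[C:6](C1CCC1)=[CH:1]\[CH:9]=[O:8]`. The step drawn here, read from left to right, is a 1,5-shift of a silyl group between the two oxygens of a silyl enol ether of a 1,3-dicarbonyl compound.

Reading the left side atom by atom, Si2 carries two methyl groups and one hydrogen, and its fourth bond goes to O8. O8 is attached to C9, an alkene carbon with one hydrogen. C9 is double-bonded to C1, which also has one hydrogen, and C1 is attached to C6. C6 is a ketone carbon: it has a double bond to O3 and carries the cyclobutyl group, a four-membered carbon ring in which none of the bonds changes. As drawn, O8 and C6 stand on the same side of the C1-C9 double bond. The chain O8, C9, C1, C6, O3 links the two oxygens, with silicon on the O8 end.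

One bond to silicon forms and one breaks: O3-Si2 is the new bond, and O8-Si2 is lost. Along the chain the double bonds trade places. C6-C1 rises to a double bond and C9-O8 rises to a double bond, while O3-C6 drops to a single bond and C1-C9 drops to a single bond. The product has silicon on O3, with its methyl groups and hydrogen still in place. C9 is now an aldehyde carbon, and C6 is an alkene carbon bearing O3 and the cyclobutyl group. As drawn, O3 and C9 stand on the same side of the new C6-C1 double bond.

Both barriers are electronic energies in the gas phase, counted from the reactant at its lowest located minimum, on geometries from B3LYP-D3(BJ)/def2-SVP. Between B3LYP-D3(BJ)/def2-SVP and ωB97M-V/def2-TZVP this step's barrier moves by -0.1 kcal/mol: from 7.7 kcal/mol to 7.6 kcal/mol. Among the 96 steps of its class computed alike the median move is +0.1 kcal/mol; between -0.4 kcal/mol and +0.6 kcal/mol lie eight of ten: this step lies inside that span. The class's median move, +0.1 kcal/mol, is small: what counts on a next step of this class computed alike is the allowance: the barrier at B3LYP-D3(BJ)/def2-SVP with the median added came within 0.5 kcal/mol of the barrier at ωB97M-V/def2-TZVP in eight of ten or more of these steps. For this step the sum is 7.8 kcal/mol and the barrier at ωB97M-V/def2-TZVP 7.6 kcal/mol: 0.2 kcal/mol apart, within the allowance; without the median added the miss is 0.1 kcal/mol; this step is itself among the 96 steps counted.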